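`C1CC1[N+:8](=[CH2:2])[O-:9].COC[C:4]#[CH:3]>>COC[C:4]1=[CH:3][O:9][N:8](C2CC2)[CH2:2]1`

`COC(=O)C[N+:8](=[CH2:2])[O-:9].COC[C:4]#[CH:3]>>COC[C:4]1=[CH:3][O:9][N:8](CC(=O)OC)[CH2:2]1`

As drawn, from left to right, either reaction is a 1,3-dipolar cycloaddition of a nitrone to an alkyne.

The single change between the two structures is the group on N8: a cyclopropyl group in the cyclopropyl member, a (methoxycarbonyl)methyl group in the (methoxycarbonyl)methyl member. In the cyclopropyl member, one carbon of the three-membered ring is bonded to N8; in the (methoxycarbonyl)methyl member, a methylene carbon is bonded to N8, and that carbon carries a methyl ester. Each nitrone otherwise has the same unit: a methylene end, C2, double-bonded to the positively charged N8, which also holds the negatively charged O9. The partner in both members is one terminal alkyne, with C3 bearing hydrogen and C4 bearing a methoxymethyl group. In both reactions two bonds form, C2-C4 and O9-C3, and none is drawn as breaking; C2-N8 drops to a single bond, and C4-C3, triple in the alkyne, is double in the product. The changed group stands on N8, an atom that forms no new bond, directly next to C2 and O9, which each do. Each product is a neutral five-membered ring of N8, C2, C4, C3 and O9, with a double bond between C3 and C4 and the methoxymethyl group on C4; N8 keeps the group of its member.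

At 1.0 kcal/mol or less a gap counts as too close to call; all barriers here are electronic energies from one level, B3LYP-D3(BJ)/def2-SVP; both media are asked on one set of geometries, optimised in the gas phase; the two barriers have one kind of zero: the separated molecules. In the gas phase, the cyclopropyl member has a barrier of 8.7 kcal/mol and the (methoxycarbonyl)methyl member one of 3.1 kcal/mol; between the two lies a gap of 5.6 kcal/mol, the (methoxycarbonyl)methyl member being the lower. In a conductor-like polarizable continuum model of acetonitrile the calculation gives 11.2 kcal/mol for the cyclopropyl member and 8.3 kcal/mol for the (methoxycarbonyl)methyl member; the (methoxycarbonyl)methyl member's is the lower by 2.9 kcal/mol. Going from the gas phase to the conductor-like model of acetonitrile, the barrier of the cyclopropyl member moves by +2.5 kcal/mol, that of the (methoxycarbonyl)methyl member by +5.2 kcal/mol; taken as the (methoxycarbonyl)methyl member's barrier less the cyclopropyl member's, the gap is -5.6 kcal/mol in the gas phase and -2.9 kcal/mol in the conductor-like model of acetonitrile, a move of 2.7 kcal/mol. With 266 pairs of 274 reactions of this class counted, a gap moves by 0.4 kcal/mol in the median where a barrier moves by 4.0 kcal/mol (sizes alone), and by 0.8 kcal/mol or less in eight pairs of ten; the order that is called in the gas phase, in 183 pairs, stands in the conductor-like model of acetonitrile in 162, is turned round in 1 and is too close to call in 20; the count holds this pair too. As for a further pair of this class, the gap in the gas phase carries over to the conductor-like model of acetonitrile as it is, within 0.8 kcal/mol in eight cases of ten; against a gap's 0.4 kcal/mol, a barrier's own median move is 4.0 kcal/mol: twice as much or more; how true the continuum model is lies outside these numbers. Here the gap moves by 2.7 kcal/mol and so lies beyond the 0.8 kcal/mol that eight of ten keep; and the order stands: the lower barrier is the (methoxycarbonyl)methyl member's in the gas phase and in the conductor-like model of acetonitrile.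

How often such an estimate holds was counted on some computed cases of the class; for further cases it may hold less often.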